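`CC(=O)N[c:4]1o[cH:7][cH:8][cH:1]1.C[N:9]=[O:6]`

Notes on the furan and nitroso set. The acetamide group sits on C4 of `CC(=O)N[c:4]1[cH:1][cH:8][cH:7]o1`, right next to the ring oxygen, with C1 on its other side. C7, the other carbon joined to the ring oxygen, carries a hydrogen, and C8 stands between it and C1. In `C[N:9]=[O:6]` the methyl group sits on N9, and O6 is the terminal atom of the nitrogen-oxygen double bond.

C4 and C7 are the two carbons that react, and the nitrogen-oxygen unit adds across them. Two bonds form on every path, and there are two ways to pair the ends. On the ortho paths C4-N9 and C7-O6 form, as in `CC(=O)N[c:4]1o[cH:7][cH:8][cH:1]1.C[N:9]=[O:6]>>CC(=O)N[C@:4]12O[C@H:7]([CH:8]=[CH:1]1)[O:6][N:9]2C`. On the meta paths C7-N9 and C4-O6 form, as in `CC(=O)N[c:4]1o[cH:7][cH:8][cH:1]1.C[N:9]=[O:6]>>CC(=O)N[C@:4]12O[C@H:7]([CH:8]=[CH:1]1)[N:9](C)[O:6]2`. In the same step C1-C8 rises to a double bond, C4-C1 and C7-C8 each drop to a single bond, and N9-O6 drops to a single bond. The reacting atoms form a ring of six atoms at the transition state. Each pairing comes in an endo and an exo form, which makes four paths.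

The forecaster reasoned that the acetamide group and the ring oxygen would build up electron density most strongly at C7. It reasoned that N9 would be the electrophilic end and should bond to C7 while O6 closed onto C4. The forecaster expected that both ortho barriers would lie clearly above both meta barriers. The methyl on N9 was thought to offer no orbital and to cost only space. The forecaster expected that exo would lie below endo within each pairing.

Barriers are counted from the separated molecules; unless something else is named they are given in electronic energy, in the gas phase, at ωB97M-V/def2-TZVP//B3LYP-D3(BJ)/def2-SVP. On the barriers of the four paths: the blind forecast that the barriers would rise in the order the exo meta path, the endo meta path, the exo ortho path and the endo ortho path does not hold: in rising order of the barrier in electronic energy above the separated molecules at ωB97M-V/def2-TZVP//B3LYP-D3(BJ)/def2-SVP in the gas phase: the endo meta path, 12.9 kcal/mol; the endo ortho path, 14.7 kcal/mol; the exo meta path, 20.8 kcal/mol; the exo ortho path, 21.9 kcal/mol.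

Now each transition state in turn. The bond orders are of Wiberg's kind, in the IAO basis, at B3LYP-D3(BJ)/def2-SVP. The endo ortho structure shows C4-N9 at 1.72 Å and C7-O6 at 2.05 Å at the transition state of the endo ortho path. C4-N9 has made 70% of its change in bond order, and C7-O6 has made 39% of its change in bond order. The exo ortho structure has C4-N9 at 1.84 Å and C7-O6 at 1.97 Å at the transition state of the exo ortho path. C4-N9 has made 61% of its change in bond order, and C7-O6 has made 48% of its change in bond order. Moving to the exo meta structure, the optimised geometry has C7-N9 at 1.74 Å and C4-O6 at 2.30 Å at the transition state of the exo meta path. C7-N9 has made 66% of its change in bond order, and C4-O6 has made 29% of its change in bond order. The endo meta structure comes with C7-N9 at 1.64 Å and C4-O6 at 2.13 Å at the transition state of the endo meta path. C7-N9 has made 78% of its change in bond order, and C4-O6 has made 31% of its change in bond order.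

Next, the two endo paths side by side. The endo meta path is favoured over the endo ortho path, of the paths computed. Here the barrier in electronic energy above the separated molecules at ωB97M-V/def2-TZVP//B3LYP-D3(BJ)/def2-SVP in the gas phase of the endo ortho path lies 1.8 kcal/mol above that of the endo meta path. Turning to the exo meta path, the barrier in electronic energy above the separated molecules at ωB97M-V/def2-TZVP//B3LYP-D3(BJ)/def2-SVP in the gas phase of the exo meta path lies 7.9 kcal/mol above that of the endo meta path. Across all four paths the calculation has a range of 9.0 kcal/mol between the lowest and the highest value of the barrier in electronic energy above the separated molecules at ωB97M-V/def2-TZVP//B3LYP-D3(BJ)/def2-SVP in the gas phase in the series.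

Where do the saddle points sit on the path? The transition state is central in all four paths. How do the two new bonds compare inside a structure? At the transition state of the endo ortho path, C4-N9 is further along than C7-O6. At the transition state of the exo meta path, C7-N9 is further along than C4-O6. At the transition state of the endo meta path, C7-N9 is further along than C4-O6.

Now the reaction energies of the four paths. In rising order of the reaction energy in electronic energy between the separate, relaxed molecules of the two sides at ωB97M-V/def2-TZVP//B3LYP-D3(BJ)/def2-SVP in the gas phase: the endo meta path, -9.7 kcal/mol, and the exo meta path, -9.7 kcal/mol, and the endo ortho path, -8.8 kcal/mol, and the exo ortho path, -8.8 kcal/mol, about the same.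

For comparison, the endo ortho path has a barrier of 10.7 kcal/mol in electronic energy above the separated molecules at B3LYP-D3(BJ)/def2-SVP in the gas phase on the endo ortho path. The exo ortho path has a barrier of 17.8 kcal/mol in electronic energy above the separated molecules at B3LYP-D3(BJ)/def2-SVP in the gas phase on the exo ortho path. The exo meta path comes to a barrier of 14.1 kcal/mol in electronic energy above the separated molecules at B3LYP-D3(BJ)/def2-SVP in the gas phase on the exo meta path. The endo meta path shows a barrier of 7.5 kcal/mol in electronic energy above the separated molecules at B3LYP-D3(BJ)/def2-SVP in the gas phase on the endo meta path.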